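I begin with the drawing. The first reaction is `Clc1ccc(/[CH:1]=[S+:8]/[O-:4])cc1.FC(F)(F)[C:2]#[CH:7]>>FC(F)(F)[C:2]1=[CH:7][O:4][S:8][C@@H:1]1c1ccc(Cl)cc1`. C1 carries the chlorophenyl ring and a hydrogen. C1 is joined to S8, and S8 holds O4. In the alkyne, C7 carries a hydrogen and C2 carries the trifluoromethyl group. The second reaction swaps that alkyne for `[CH:7]#[C:2]Br`. Here bromine sits on C2, and nothing else is touched. The change stands directly on a reacting atom. C1-C2 and O4-C7 are the two bonds that form. A ring of five atoms closes: C1, C2, C7, O4, S8.

What should the swap do? I take the forecaster's reasoning next. The forecaster pictured C1 as the nucleophilic end of its molecule. It reasoned that the trifluoromethyl group would lower the alkyne's empty orbital further than bromine. It reasoned that this group would also place the larger orbital coefficient on C7, and that the attack of C1 on C2 would be mismatched. The forecaster expected that group on C2 to come into close contact with the aryl ring on C1. It reasoned that bromine would mix its antibonding orbital into the alkyne's empty orbital and build electrophilic character at C2. The forecaster concluded that the penalty for the trifluoromethyl alkyne would outweigh its stronger activation, and that the bromo member would have the lower barrier. The forecaster also guessed a size for that gap.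

What follows is electronic energy at ωB97M-V/def2-TZVP on geometries from B3LYP-D3(BJ)/def2-SVP in the gas phase wherever nothing else is named, with each barrier counted from the separated molecules. The blind forecast that the bromo member would have the lower barrier does not hold: the barrier in electronic energy above the separated molecules at ωB97M-V/def2-TZVP//B3LYP-D3(BJ)/def2-SVP in the gas phase for the trifluoromethyl member, 14.4 kcal/mol, is lower than that for the bromo member, 18.6 kcal/mol. As to the size of the separation, the blind forecast of 2.5 kcal/mol for the gap by which the bromo member would lie below the other, both barriers taken in electronic energy above the separated molecules at ωB97M-V/def2-TZVP//B3LYP-D3(BJ)/def2-SVP in the gas phase, came out 6.7 kcal/mol too large. In the calculation, the barrier in electronic energy above the separated molecules at ωB97M-V/def2-TZVP//B3LYP-D3(BJ)/def2-SVP in the gas phase of the bromo member lies 4.2 kcal/mol above that of the trifluoromethyl member.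

Now each transition state. The bond orders are of Wiberg's kind, in the IAO basis, at B3LYP-D3(BJ)/def2-SVP. I ask about C1-C2. It ends on C2, the atom with the change. Then I ask about O4-C7, at the other alkyne carbon. The two members are about the same in the mean share of their change in bond order that the two forming bonds have made, the share of its change in bond order that C1-C2 has made and the share of its change in bond order that O4-C7 has made, all at the transition state. Next I compare the two forming bonds inside each member. I take the trifluoromethyl member alone: at the transition state of the trifluoromethyl member, O4-C7 and C1-C2 are about equally far along. Then the bromo member alone: at the transition state of the bromo member, C1-C2 and O4-C7 are about equally far along.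

Where on the path does the saddle point stand? The transition state is early in both members. How evenly do the two bonds change? The synchronicity at the transition state of the bromo member, 0.99, is larger than that at the transition state of the trifluoromethyl member, 0.93. Where does the step end? The reaction energy in electronic energy between the separate, relaxed molecules of the two sides at ωB97M-V/def2-TZVP//B3LYP-D3(BJ)/def2-SVP in the gas phase for the trifluoromethyl member, -59.5 kcal/mol, is lower than that for the bromo member, -57.0 kcal/mol. I finish on the geometry's own level. The barrier in electronic energy above the separated molecules at B3LYP-D3(BJ)/def2-SVP in the gas phase for the trifluoromethyl member, 4.4 kcal/mol, is lower than that for the bromo member, 8.8 kcal/mol.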